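`C=C[C:3](C(=O)OC)=[N+:7]=[N-:8].c1cc(C[C:4]#[CH:9])co1`

Five atoms make up the ring in which the bonds change, C3, N7 and N8 on one partner and C4 and C9 on the other, in the reaction as drawn: `C=C[C:3](C(=O)OC)=[N+:7]=[N-:8].c1cc(C[C:4]#[CH:9])co1>>C=C[C@@:3]1(C(=O)OC)[N:7]=[N:8][CH:9]=[C:4]1Cc1ccoc1`. As drawn, from left to right, this step is a 1,3-dipolar cycloaddition of a diazo compound to an alkyne.

In `C=C[C:3](=[N+:7]=[N-:8])C(=O)OC`, C3 is doubly bonded to N7 and N7 doubly to N8, with a formal positive charge on N7 and a formal negative charge on N8. C3 also bears a vinyl group and the methyl ester group, and it carries no hydrogen. In `[CH:9]#[C:4]Cc1ccoc1`, C4 and C9 are joined by a triple bond; C9 bears a hydrogen, and C4 is linked through a methylene group to the furan ring.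

The two bonds that form are C3-C4 and N8-C9, so the chain of three atoms and the pair of carbons close into one five-membered ring, drawn in `C=C[C@@:3]1(C(=O)OC)[N:7]=[N:8][CH:9]=[C:4]1Cc1ccoc1`. As drawn, C3-N7 drops to a single bond. N7 and N8 stand joined by a double bond, as do C4 and C9, and the formal charges are gone. C3 now has four different neighbours: N7, C4, the vinyl carbon and the ester carbon. The furan ring, the methylene group and the ester group hold no bond that changes as drawn.

By bond order is meant the Wiberg bond order in the IAO basis. Energies are given in electronic energy at B3LYP-D3(BJ)/def2-SVP in the gas phase and a barrier is counted from the complex of the two partners, unless something else is named. Look at C3 and C4, and at N8 and C9: the point at 1% of the stretch of the path in which the bonds change has an electronic energy at B3LYP-D3(BJ)/def2-SVP in the gas phase of 13.8 kcal/mol above the complex of the two partners, with 2.69 Å for C3-C4 (bond order 0.05), 2.48 Å for N8-C9 (0.07).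

Where does the transition state lie? 37% of the stretch of the path in which the bonds change lies before the transition state. How high is it? The calculation gives a 24.4 kcal/mol barrier in electronic energy above the complex of the two partners at B3LYP-D3(BJ)/def2-SVP in the gas phase, set beside a 27.7 kcal/mol barrier in electronic energy above the complex of the two partners at ωB97M-V/def2-TZVP//B3LYP-D3(BJ)/def2-SVP in the gas phase. How far have the two forming bonds come at that point? At the transition state the two forming bonds stand, on average, at 30% of their change in bond order; under 40% counts as early and over 60% as late, so it is early; the per cent of the stretch measures something else, the place on the way. The path has a single stage.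

Then the atoms to look at are again C3 and C4, and N8 and C9: the point at 96% of the stretch of the path in which the bonds change has an electronic energy at B3LYP-D3(BJ)/def2-SVP in the gas phase of 20.8 kcal/mol below the complex of the two partners, with 1.67 Å for C3-C4 (bond order 0.88), 1.50 Å for N8-C9 (1.04). At 96% of that stretch the path is not yet at its end: the energy there lies 9.5 kcal/mol above the minimum at the product end of the path. The step as drawn carries a -30.3 kcal/mol reaction energy in electronic energy between the minima at the two ends of the path at B3LYP-D3(BJ)/def2-SVP in the gas phase.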